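Start with the drawing: `CC[C:1](CC)([CH2:6]C(C)=O)[S@:7](C)=[O:5]>>CC[C:1](CC)=[CH:6]C(C)=O.C[S:7][OH:5]`. The step drawn here, read from left to right, is a sulfoxide syn elimination.

C1 in the reactant `CC[C:1](CC)([CH2:6]C(C)=O)[S@:7](C)=[O:5]` carries two ethyl groups, and its other two bonds go to C6 and to S7. S7 is the sulfur of the sulfoxide: it bears a methyl group and O5, drawn with a double bond. C6 is a methylene carbon standing between C1 and an acetyl group, and H6 is one of its two hydrogens. S7 and C6 are both bonded to C1, so O5 and H6 start on two different neighbours of that one carbon. The C1-S7 bond breaks. The H6-C6 bond breaks as well, H6 passes from C6 to O5, and the H6-O5 bond forms. The C6-C1 bond rises to a double bond, and the S7-O5 bond drops to a single bond. One product, `CC[C:1](=[CH:6]C(C)=O)CC`, is an unsaturated ketone with its new double bond next to the acetyl group. The other, `C[S:7][OH:5]`, is methanesulfenic acid, in which S7 bears the methyl group and O5 bears the former H6.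

As its zero a barrier has the reactant at its lowest located minimum; a solvent model enters by single points alone, on the geometries optimised in the gas phase; the level is B3LYP-D3(BJ)/def2-SVP throughout, and the kind of energy is electronic. For this step a barrier of 15.7 kcal/mol in a conductor-like polarizable continuum model of acetonitrile stands beside one of 15.4 kcal/mol in the SMD (solvation model based on density) continuum model of acetonitrile: the change of model shifts the barrier by -0.3 kcal/mol. Taking the 96 counted steps of the class together, the shifts centre on a median of -0.8 kcal/mol, with eight of ten inside -1.0 kcal/mol to -0.4 kcal/mol; this step belongs to those counted and lies above that span. If a further step of this class is in question, take 0.8 kcal/mol off its barrier in the conductor-like model of acetonitrile to estimate the one in the SMD model of acetonitrile, in most cases within 0.4 kcal/mol, the span's greatest distance from the median; that margin is on the change of model alone. For the step at hand, 15.7 kcal/mol less 0.8 kcal/mol gives 14.9 kcal/mol, while the SMD model of acetonitrile gives 15.4 kcal/mol, so that 0.5 kcal/mol lies between the two, outside the margin; had nothing been taken off, only 0.3 kcal/mol would lie between the two: this step is served better without the rule.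

How often such an estimate holds was counted on some computed cases of the class; for further cases it may hold less often.

On the same geometries the more reliable ωB97M-V/def2-TZVP puts this step's gas-phase barrier 9.2 kcal/mol higher than B3LYP-D3(BJ)/def2-SVP does.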